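Reacting atoms first, read off `C[N+:5](=[CH2:6])[N-:8]C(=O)C(F)(F)F.N#CC[CH:7]=[CH2:2]>>C[N:5]1[CH2:6][C@@H:7](CC#N)[CH2:2][N:8]1C(=O)C(F)(F)F`. N5 carries a methyl group and sits between C6, a bare methylene end, and N8, which bears the trifluoroacetyl group. On the other partner, C2 is a bare methylene end and C7 carries the cyanomethyl group. As drawn, from left to right, this step is a 1,3-dipolar cycloaddition of an azomethine imine to an alkene. Two bonds form, C6-C7 and N8-C2. C6-N5 drops to a single bond, and C7-C2 drops to a single bond. The product is a five-membered ring made of N5, C6, C7, C2 and N8. The saddle point found for this step is exo, with the cyanomethyl group as the reference.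

Geometries: the saddle point and the minima on both sides were optimised at B3LYP-D3(BJ)/def2-SVP, and each other level is a single point on those geometries. Open questions for later me: how high is the barrier at each level? How far apart do the levels put it? What happens to the reaction energy from level to level? Convention for these notes: unless something else is named, barriers are counted from the separated molecules and given in electronic energy, in the gas phase, at B3LYP-D3(BJ)/def2-SVP.

Shifts go down before the barriers. For the first single point, set against B3LYP-D3(BJ)/def2-SVP, B3LYP/6-31G(d)//B3LYP-D3(BJ)/def2-SVP raises the barrier, counted from the separated molecules, by 8.2 kcal/mol; both barriers are in electronic energy in the gas phase. Going on to the next single point, set against B3LYP-D3(BJ)/def2-SVP, PBE0-D3(BJ)/def2-SVP//B3LYP-D3(BJ)/def2-SVP moves the barrier, counted from the separated molecules, by 0.8 kcal/mol: the two values count as about the same; both barriers are in electronic energy in the gas phase. With the remaining single point, set against B3LYP-D3(BJ)/def2-SVP, M06-2X/def2-TZVP//B3LYP-D3(BJ)/def2-SVP raises the barrier, counted from the separated molecules, by 6.8 kcal/mol; both barriers are in electronic energy in the gas phase.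

Now the barriers themselves, in that order, starting from the level of the geometries. That level has a 5.2 kcal/mol barrier at B3LYP-D3(BJ)/def2-SVP in the gas phase, in electronic energy, above the separated molecules. The first single point shows a 13.4 kcal/mol barrier at B3LYP/6-31G(d)//B3LYP-D3(BJ)/def2-SVP in the gas phase, in electronic energy, above the separated molecules. The second one has a 4.4 kcal/mol barrier at PBE0-D3(BJ)/def2-SVP//B3LYP-D3(BJ)/def2-SVP in the gas phase, in electronic energy, above the separated molecules. The third one shows a 12.0 kcal/mol barrier at M06-2X/def2-TZVP//B3LYP-D3(BJ)/def2-SVP in the gas phase, in electronic energy, above the separated molecules.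

Now the reaction energies, keeping the order of levels. The step opens this set with a -45.3 kcal/mol reaction energy at B3LYP-D3(BJ)/def2-SVP in the gas phase, in electronic energy, between the separate, relaxed molecules of the two sides. Next stands a -36.5 kcal/mol reaction energy at B3LYP/6-31G(d)//B3LYP-D3(BJ)/def2-SVP in the gas phase, in electronic energy, between the separate, relaxed molecules of the two sides. After it comes a -54.2 kcal/mol reaction energy at PBE0-D3(BJ)/def2-SVP//B3LYP-D3(BJ)/def2-SVP in the gas phase, in electronic energy, between the separate, relaxed molecules of the two sides. The set ends on a -43.1 kcal/mol reaction energy at M06-2X/def2-TZVP//B3LYP-D3(BJ)/def2-SVP in the gas phase, in electronic energy, between the separate, relaxed molecules of the two sides.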